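`COC(=O)CC[c:3]1[n:9][n:1][n:4](C)[n:6]1`

Bonds to sort out here, by label: C3-N9 breaks, N4-N1 breaks, C3-N6 ends up as a triple bond, and N1-N9 ends up as the triple bond of dinitrogen. Nothing forms between atoms that start out unbonded. The whole change, with labels on the reacting atoms, is `COC(=O)CC[c:3]1[n:9][n:1][n:4](C)[n:6]1>>COC(=O)CC[C:3]#[N+:6][N-:4]C.[N:9]#[N:1]`.

The reactant is `COC(=O)CCc1nnn(C)n1`. It is a tetrazole, a five-membered ring of one carbon and four nitrogens. With labels it is `COC(=O)CC[c:3]1[n:9][n:1][n:4](C)[n:6]1`. Walking round the ring: C3 is bonded to N9, N9 to N1, N1 to N4, N4 to N6, and N6 back to C3. So C3 is the one ring carbon, flanked by N9 and N6, and N4 sits between N1 and N6.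

Two groups hang on the ring. N4 carries a methyl group. C3 carries a chain of two methylene groups that ends in a methyl ester. The ester group is attached to no reacting atom: two methylene groups stand between it and C3. N9, N1 and N6 carry no substituent.

Now the products. N9 and N1 leave as `N#N`, bonded only to each other. What remains is `C[N-][N+]#CCCC(=O)OC`, a nitrile imine, labelled `COC(=O)CC[C:3]#[N+:6][N-:4]C`. Of the five ring atoms, three stay in it, as the open chain of C3, N6 and N4, and the ring is gone. As drawn, N6 has a formal plus charge and N4 a formal minus charge. C3 now has two neighbours, N6 and the first methylene group of the ester chain. N4 also has two neighbours, N6 and its methyl group. Both groups stay where they were: the methyl group on N4 at one end of the chain, the ester chain on C3 at the other.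

A card of this reaction's class is counted over 39 reactions that we have computed ourselves, each with a path that joins its two ends; each is, as drawn, a loss of dinitrogen from a 2,5-disubstituted tetrazole to a nitrile imine; all of them have an acceptor group, an alkyl group or a substituted alkyl group as their varied group. At ωB97M-V/def2-TZVP//B3LYP-D3(BJ)/def2-SVP in the gas phase, all energies are electronic; a barrier counts from the minimum at the reactant end of the path. The card's median barrier is 51.5 kcal/mol, and eight of ten of its barriers lie between 45.7 kcal/mol and 52.9 kcal/mol. Tried on its own members, each left out in turn, the median of the others misses the calculated barrier by 2.3 kcal/mol on the mean; 79% of these estimates lie within two kcal/mol. For this reaction the estimate, the median of the other members, is 51.4 kcal/mol. Calculated, the barrier is 51.8 kcal/mol. That lies inside the span of the card's middle eight tenths. At 0.4 kcal/mol too low, the estimate's miss is smaller than the card's mean error of 2.3 kcal/mol. At the saddle point, C3-N9 measures 1.78 Å to 1.83 Å in eight of ten of the card's reactions, 1.81 Å by the card's estimate and 1.83 Å in the calculation; N4-N1 measures 2.13 Å to 2.26 Å in eight of ten of the card's reactions, 2.16 Å by the card's estimate and 2.12 Å in the calculation. As judged by how far its bonds have changed, the saddle point is late.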